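What do the drawn structures say before any number is asked for? The reactant `[H]/[N:7]=[C:4]1/[CH:8]=[C:5](O)O[C:9]1=C` is a five-membered ring that holds one oxygen. C9 carries an exocyclic methylene group and sits between the ring oxygen and C4. C4 bears the exocyclic imine nitrogen N7 and is joined to C8. C8 is doubly bonded to C5, and C5 carries a hydroxyl group and is tied to the same ring oxygen. In the product `C=[C:9]1O[C:5]1(O)[CH:8]=[C:4]=[NH:7]` the ring has three members: the oxygen, C5 and C9. The chain of C8, C4 and N7 hangs from C5 as a cumulated unit. Read with labels, the step is `[H]/[N:7]=[C:4]1/[CH:8]=[C:5](O)O[C:9]1=C>>C=[C:9]1O[C:5]1(O)[CH:8]=[C:4]=[NH:7]`. C5-C9 forms and C9-C4 breaks. C5-C8 drops to a single bond, and C4-C8 rises to a double bond.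

What would somebody say who had only these drawings? The forecaster reasoned that a delocalised five-membered ring is given up for a small ring and a cumulated chain, so that the product should lie well above the reactant. From this it inferred that the transition state would look like the product. The forecaster argued that C9 must swing across the unit of C4, C8 and C5 before it could reach C5, so that the old bond should go before the new one tightens. It pictured two recognisable stages through a single saddle point. The forecaster judged that a carbon shift of this sort, which also builds a small ring, should meet a very high barrier.

To test any of this, two conventions have to be fixed. On energies: unless something else is named, an energy here is an electronic energy at B3LYP-D3(BJ)/def2-SVP in the gas phase, and a barrier is counted from the minimum at the reactant end of the path. On bonds: by bond order is meant the Wiberg bond order in the IAO basis, by charge the IAO charge.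

Where do C9, C4 and C5 stand at the start of the stretch, and what has been paid there? In the calculation, 2% into the stretch of the path in which the bonds change, the electronic energy at B3LYP-D3(BJ)/def2-SVP in the gas phase stands at 36.0 kcal/mol above the minimum at the reactant end of the path; C5-C9 is 2.06 Å long (bond order 0.03), C9-C4 is 1.66 Å long (0.91).

Which question comes next? How high the top of the path is. The computed path passes over an 87.0 kcal/mol barrier in electronic energy above the minimum at the reactant end of the path at B3LYP-D3(BJ)/def2-SVP in the gas phase. Does a second level alter that figure? A single point on the same geometry yields an 86.9 kcal/mol barrier in electronic energy above the minimum at the reactant end of the path at ωB97M-V/def2-TZVP//B3LYP-D3(BJ)/def2-SVP in the gas phase. As for the height, the blind forecast of 58.0 kcal/mol for the barrier in electronic energy above the minimum at the reactant end of the path at B3LYP-D3(BJ)/def2-SVP in the gas phase lies 29.0 kcal/mol under the calculated value.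

Where on the path does this top lie? The calculation finds that the transition state lies at 58% of the stretch of the path in which the bonds change. The blind forecast that the transition state would be late does not hold: judged by how far the bond changes have come, the transition state is central.

What remains is to look beyond the top, at the same two carbon-carbon distances and at the energy there. On the product side, 77% into the stretch of the path in which the bonds change, the electronic energy at B3LYP-D3(BJ)/def2-SVP in the gas phase stands at 79.5 kcal/mol above the minimum at the reactant end of the path; C5-C9 is 1.62 Å long (bond order 0.76), C9-C4 is 2.26 Å long (0.13).

Can a sequence of the two bond changes be read from the path? Two markers exist: C9-C4 is half changed at 47% of the stretch of the path in which the bonds change, and C5-C9 is half changed at 58% of that stretch. On the sequence: the blind forecast that C9-C4 would change before C5-C9 along the path has the numbers leaning in its favour: they put C9-C4 ahead, though not by enough on every measure for a firm call.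

One matter is left, the number of stages. Concerning the form of the path, the forecast that the path would run in two stages does not hold: the path runs in one stage.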